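I start with what the forecaster could see. It had the two structures, the bonds that change, the level, the medium and the question. It had no number from the calculation. I take the same starting point.

As drawn, from left to right, this step is a 1,3-dipolar cycloaddition of an azomethine ylide to an alkene.

Partner A is `C=C/[CH:7]=[N+:2](\[CH2-:8])C`, which bears N2, C7 and C8, and partner B is `[CH2:6]=[CH:5]CC#N`, which bears C5 and C6.

I read the drawings first. N2 sits between C7 and C8 and bears the positive charge and a methyl group. C8 bears the negative charge and is a bare methylene end. C7 bears a vinyl group. In partner B the double bond runs from C5 to C6. C5 bears the cyanomethyl group, and C6 is the bare end. Two bonds form, C7-C5 and C8-C6. The ends of one partner meet the ends of the other. Partner A puts three atoms into the ring and partner B puts in two. The drawn product holds a five-membered ring.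

Now the forecast. The forecaster reasoned that the vinyl group would make C7 the less reactive end of the dipole. It expected C8 to be the more nucleophilic end. It judged the alkene to be essentially unactivated. The forecaster reasoned that C8 and C6 would pair up as the two unsubstituted carbons. It expected C8-C6 to be the shorter forming bond and C7-C5 to be the longer one. The forecaster pictured the two forming bonds with unequal lengths. It guessed one length for each. The forecaster thought the vinyl group would raise the barrier somewhat. It assumed the alkene would give the dipole little help. It guessed one figure for the barrier from those two points. It expected both forming bonds to stay beyond their final single-bond length, so it concluded that the transition state would be early.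

I turn to the calculation and take the geometry. The exo saddle point has a single imaginary frequency of 307i cm-1. The path has a single stage.

I ask about the bond between the two substituted carbons. The optimised structure has a C7-C5 distance of 2.72 Å at the transition state. The forecast of 2.36 Å for C7-C5 was 0.36 Å too short.

Now the bond between the two bare ends. Here the calculation finds a C8-C6 distance of 2.24 Å. The forecast of 2.20 Å for C8-C6 was 0.04 Å too short, which counts as a hit.

I want the finished ring beside the saddle point. The ring closes with a C7-C5 distance of 1.56 Å at the product end of the path and a C8-C6 distance of 1.53 Å.

Next I ask how far the bonding has come. Bond orders are Wiberg bond orders in the IAO basis and charges are IAO charges, at B3LYP-D3(BJ)/def2-SVP. The two new bonds show a C7-C5 bond order of 0.20 at the transition state and a C8-C6 bond order of 0.35. The two old links show a C5-C6 bond order of 1.62 and an N2-C8 bond order of 1.30. In terms of progress, C7-C5 has made 18% of its change in bond order, and C8-C6 has made 32% of its change in bond order. On average the two forming bonds stand at 25% of their change in bond order. On the look of the saddle point, the blind forecast that the transition state would be early holds: the transition state is early.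

I check the motion next. Of the stretching of the two forming bonds in the imaginary mode, C7-C5 makes up 23%, and of the stretching of the two forming bonds in the imaginary mode, C8-C6 makes up 77%.

Does charge move between the partners? Partner A has given up 0.14 e of charge at the transition state, and partner B has taken up 0.14 e of charge at the transition state.

That leaves the energies. Unless something else is named, an energy here is an electronic energy with zero-point energy at ωB97M-V/def2-TZVP on geometries from B3LYP-D3(BJ)/def2-SVP in the gas phase, and a barrier is counted from the separated molecules.

I begin with the orbitals. Partner A brings the HOMO of partner A at -4.2 eV at B3LYP-D3(BJ)/def2-SVP and the LUMO of partner A at -0.9 eV at B3LYP-D3(BJ)/def2-SVP. Partner B brings the HOMO of partner B at -7.7 eV at B3LYP-D3(BJ)/def2-SVP and the LUMO of partner B at -0.2 eV at B3LYP-D3(BJ)/def2-SVP. Which pairing sits closer? The gap from the HOMO of partner A to the LUMO of partner B at B3LYP-D3(BJ)/def2-SVP, 4.0 eV, is smaller than the gap from the HOMO of partner B to the LUMO of partner A at B3LYP-D3(BJ)/def2-SVP, 6.8 eV.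

Now the price of reshaping. Reaching the saddle point takes 6.9 kcal/mol of electronic energy to distort partner A into its transition-state shape at B3LYP-D3(BJ)/def2-SVP in the gas phase. The same reshaping takes 5.6 kcal/mol of electronic energy to distort partner B into its transition-state shape at B3LYP-D3(BJ)/def2-SVP in the gas phase. Set against those costs is an electronic interaction energy of -18.1 kcal/mol between the two distorted partners at the transition state at B3LYP-D3(BJ)/def2-SVP in the gas phase.

Across the whole step I find a -63.9 kcal/mol reaction energy in electronic energy with zero-point energy between the separate, relaxed molecules of the two sides at ωB97M-V/def2-TZVP//B3LYP-D3(BJ)/def2-SVP in the gas phase.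

The last question is the height of the climb. The climb comes out as a barrier in electronic energy with zero-point energy above the complex of the two partners at ωB97M-V/def2-TZVP//B3LYP-D3(BJ)/def2-SVP in the gas phase that comes to 6.2 kcal/mol. Its companion figure is a barrier in electronic energy with zero-point energy above the separated molecules at ωB97M-V/def2-TZVP//B3LYP-D3(BJ)/def2-SVP in the gas phase that comes to -0.1 kcal/mol. The blind forecast of 11.0 kcal/mol for the barrier in electronic energy with zero-point energy above the separated molecules at ωB97M-V/def2-TZVP//B3LYP-D3(BJ)/def2-SVP in the gas phase was 11.1 kcal/mol too high.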